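Start with what the forecaster could see: the structures, the bonds that change, the level and the medium. What it could not see was any number of the calculation. You begin from the same place, so here is the step with its labels: `CC(C)/[CH:2]=[S+:8]/[O-:6].C[C:7]#[C:4]c1cccnc1>>CC(C)[C@H:2]1[S:8][O:6][C:4](c2cccnc2)=[C:7]1C`.

The step drawn here, read from left to right, is a 1,3-dipolar cycloaddition of a sulfine (a thiocarbonyl oxide) to an alkyne.

Partner A is `CC(C)/[CH:2]=[S+:8]/[O-:6]`, which bears C2, O6 and S8, and partner B is `C[C:7]#[C:4]c1cccnc1`, which bears C4 and C7.

Read partner A along its chain. C2 carries the isopropyl group and a hydrogen, and it is doubly bonded to S8. S8 bears a formal positive charge, and O6 on it bears a formal negative charge. Partner B is an alkyne: C7 bears a methyl group, C4 bears the pyridyl ring, and a triple bond joins the two. What has to happen? C2-C7 forms and O6-C4 forms, so a five-membered ring closes through C2, C7, C4, O6 and S8. In the product C2-S8 has dropped to a single bond, and C7-C4 has dropped to a double bond.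

What did the forecaster make of this? The forecaster reasoned that C2 would be the nucleophilic end of the dipole (probably a mistake, since in the usual picture of a sulfine that end is the oxygen) and that O6 would bond only weakly at long range. From that premise it reasoned that attack of C2 on C7 would send the displaced electron density onto C4 and into the pyridine ring. So the forecaster expected a close C2-C7 contact at the transition state, and it expected O6-C4 to stay long and mainly electrostatic.

How high should the climb be? The forecaster reasoned that losing the triple bond would be costly, and it judged that the pyridyl group would help only modestly. From this it guessed a value for the barrier.

And the look of the transition state? The forecaster pictured one forming bond well developed and the other barely begun, and it concluded that the saddle point would sit in the central region.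

Now open the calculation. The path runs in one stage. Before any energy, you need the convention: the level is ωB97M-V/def2-TZVP//B3LYP-D3(BJ)/def2-SVP in the gas phase and the energies are given in electronic energy, unless something else is named; a barrier is counted from the complex of the two partners.

How high is the climb, then? The calculation gives a 27.6 kcal/mol barrier in electronic energy above the complex of the two partners at ωB97M-V/def2-TZVP//B3LYP-D3(BJ)/def2-SVP in the gas phase. The blind forecast of 25.0 kcal/mol for the barrier in electronic energy above the complex of the two partners at ωB97M-V/def2-TZVP//B3LYP-D3(BJ)/def2-SVP in the gas phase was 2.6 kcal/mol too low. The whole step comes out at a -46.6 kcal/mol reaction energy in electronic energy between the minima at the two ends of the path at ωB97M-V/def2-TZVP//B3LYP-D3(BJ)/def2-SVP in the gas phase.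

Turn now to the forming bonds at the saddle point, one at a time. The optimised structure has C2-C7 at 2.21 Å at the transition state. The forecast of 2.20 Å for C2-C7 was 0.01 Å too short, which counts as a hit. In the same structure you find O6-C4 at 2.24 Å. The forecast of 2.50 Å for O6-C4 was 0.26 Å too long. The finished ring has C2-C7 at 1.52 Å at the product end of the path and O6-C4 at 1.37 Å.

For charge and bond order you need one convention more: the bond orders are of Wiberg's kind, in the IAO basis and the charges are IAO charges, at B3LYP-D3(BJ)/def2-SVP. Which pair of frontier orbitals stands closer? The gap from the HOMO of partner B to the LUMO of partner A at B3LYP-D3(BJ)/def2-SVP, 4.6 eV, is smaller than the gap from the HOMO of partner A to the LUMO of partner B at B3LYP-D3(BJ)/def2-SVP, 5.4 eV. Now follow the charge between the partners. Partner A has taken up 0.04 e of charge at the transition state, and partner B has given up 0.04 e of charge at the transition state.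

Next, look at the bonds themselves. The two forming bonds carry a C2-C7 bond order of 0.35 at the transition state and an O6-C4 bond order of 0.25. In the bonds that the partners bring along, you read a C2-S8 bond order of 1.33, a C7-C4 bond order of 2.37 and an S8-O6 bond order of 1.16. C2-C7 has covered 35% of the way to its product bond order, and O6-C4 has covered 24% of the way to its product bond order. On average the two forming bonds stand at 30% of their change in bond order, and the calculation gives a synchronicity of 0.80 at the transition state.

Where, then, does the saddle point stand along the path? The blind forecast that the transition state would be central does not hold: the saddle point is early.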